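On the left of `[CH3:8][OH:4].C/[CH:7]=[N:1]/c1ccc(OC(F)(F)F)cc1>>[CH2:8]=[O:4].C[CH2:7][NH:1]c1ccc(OC(F)(F)F)cc1`, the carbon C8 of methanol carries a hydroxyl group, whose oxygen O4 bears H4, and three hydrogens, one of them H8; the imine carbon C7 carries a methyl group and one hydrogen, and the imine nitrogen N1 carries a benzene ring. As drawn, from left to right, this step is an uncatalysed transfer of two hydrogens from an alcohol to an imine. The alcohol is `[CH3:8][OH:4]`, one carbon joined to one oxygen. The imine is `C/[CH:7]=[N:1]/c1ccc(OC(F)(F)F)cc1`, with a double bond between C7 and N1 and no hydrogen on N1. Para to N1, its benzene ring bears a trifluoromethoxy group, in which an oxygen links the ring to a carbon with three fluorines. The right side also holds two molecules. Formaldehyde, `[CH2:8]=[O:4]`, consists of C8 with two hydrogens and O4 with none. The other product is the amine `C[CH2:7][NH:1]c1ccc(OC(F)(F)F)cc1`, in which N1 bears the former H4, the benzene ring and an ethyl group, and the ethyl carbon C7 bears the former H8 and one further hydrogen. H8 passes from C8 to C7: H8-C8 is lost and H8-C7 is new. H4 passes from O4 to N1: O4-H4 is lost and H4-N1 is new. The two hydrogens leave neighbouring atoms of the alcohol and arrive on neighbouring atoms of the imine. C8-O4 rises to a double bond, and C7-N1 drops to a single bond. By reaction energy is meant the difference between the separate, relaxed molecules of the two sides; the two levels differ in how the energy is computed, not in the structures: the geometries are those of B3LYP-D3(BJ)/def2-SVP; electronic energies in the gas phase are used throughout. This step's reaction energy reads -0.8 kcal/mol at M06-2X/def2-TZVP and -1.7 kcal/mol at ωB97M-V/def2-TZVP, a shift of -0.9 kcal/mol. In this class, with 168 steps counted, the shift has its median at -1.2 kcal/mol; -1.6 kcal/mol to -0.9 kcal/mol holds eight of ten; this step is among those counted and lies at the upper end of that span. For a further step of this class, the estimate of the reaction energy at ωB97M-V/def2-TZVP is the value at M06-2X/def2-TZVP less 1.2 kcal/mol, allowing 0.4 kcal/mol, as far as that span reaches from the median; the margin tells how well the one level can stand in for the other in this class, not how accurate either is. On this step: -0.8 kcal/mol less 1.2 kcal/mol gives -2.0 kcal/mol; the value computed at ωB97M-V/def2-TZVP is -1.7 kcal/mol, a gap of 0.3 kcal/mol, inside the margin.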